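Do the two new bonds of this step close as a pair, or does one run ahead while the other waits?

The reaction as drawn is `O=C1CC[N+:3](=[CH2:5])[N-:1]1.CCC(=O)/[CH:2]=[CH:6]\C>>CCC(=O)[C@@H:2]1[CH2:5][N:3]2CCC(=O)[N:1]2[C@@H:6]1C`.

As drawn, from left to right, this step is a 1,3-dipolar cycloaddition of an azomethine imine to an alkene.

Partner A is `[CH2:5]=[N+:3]1CCC(=O)[N-:1]1`, which bears N1, N3 and C5, and partner B is `C/[CH:6]=[CH:2]\C(=O)CC`, which bears C2 and C6.

N1 carries the negative formal charge and stands next to the ring carbonyl carbon. N3 is bonded to N1, and it carries the positive formal charge and a double bond to the methylene carbon C5. On partner B, C2 holds the propanoyl group and C6 the methyl group, with C2-C6 as the double bond between them.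

Two bonds have to form, C5-C2 and N1-C6. C5-N3 drops to a single bond and C2-C6 drops to a single bond. The drawn product holds two five-membered rings that share a nitrogen-nitrogen bond.

What has to be known? How long are the forming bonds at the saddle point, which partner gives electrons to the other, and how high is the climb?

Geometry comes first. The saddle point has the exo shape, with the propanoyl carbonyl group s-cis to the C2-C6 double bond, and the optimised structure has a single imaginary frequency of 341i cm-1 and 2.26 Å for C5-C2 and 2.10 Å for N1-C6 at the transition state.

A second measure belongs beside these lengths. Bond orders are Wiberg bond orders in the IAO basis and charges are IAO charges, at B3LYP-D3(BJ)/def2-SVP.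

How far has each forming bond come? The bond order of C5-C2 at the transition state, 0.33, and that of N1-C6, 0.37, are about the same, and on average the two forming bonds stand at 35% of their change in bond order at the transition state. N1-C6 and C5-C2 are about equally far along at the transition state.

Where on the path does this saddle point lie? The saddle point is early.

And the two bonds that lose order? The structure carries a C5-N3 bond order of 1.41 at the transition state and a C2-C6 bond order of 1.40.

What of the rest of the path? Along the path the bonds change in one stage, and along the path N1-C6 and C5-C2 change together.

Now the electrons: which partner gives? The gap from the HOMO of partner A to the LUMO of partner B at B3LYP-D3(BJ)/def2-SVP, 4.7 eV, is smaller than the gap from the HOMO of partner B to the LUMO of partner A at B3LYP-D3(BJ)/def2-SVP, 5.0 eV. Partner A has given up 0.05 e of charge at the transition state, and partner B has taken up 0.05 e of charge at the transition state.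

How high is the climb, and where does the step end? Energies are given in electronic energy at ωB97M-V/def2-TZVP//B3LYP-D3(BJ)/def2-SVP in the gas phase and a barrier is counted from the complex of the two partners, unless something else is named.

The calculation gives an 11.4 kcal/mol barrier above the complex of the two partners, in electronic energy at ωB97M-V/def2-TZVP//B3LYP-D3(BJ)/def2-SVP in the gas phase.

The step closes with a reaction energy of -37.1 kcal/mol between the minima at the two ends of the path, in electronic energy at ωB97M-V/def2-TZVP//B3LYP-D3(BJ)/def2-SVP in the gas phase.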